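A: Take the step as drawn: `CC[O:3][C@@:2]1(CC2CCC2)[N:8]=[N:9]1>>CC[O:3][C:2]CC1CCC1.[N:8]#[N:9]`. On the left sits a three-membered ring whose carbon bears an ethoxy group and a cyclobutylmethyl group. That carbon is C2, the ethoxy oxygen is O3, and the ring nitrogens N8 and N9 share a double bond.

B: What has to change?

A: C2-N8 and C2-N9 break, and N8 and N9 leave as dinitrogen. C2 keeps O3 and the methylene of the side chain. As drawn, from left to right, this step is a loss of dinitrogen from a diazirine to a carbene.

B: Then how high is the saddle point, and how far does its number move with the kind of energy, the level and the medium?

A: The convention comes first. Unless the sentence names something else, read every energy as electronic energy at ωB97M-V/def2-TZVP on geometries from B3LYP-D3(BJ)/def2-SVP in the gas phase and every barrier as measured from the reactant at its lowest located minimum. On that footing the step faces a 30.0 kcal/mol barrier in electronic energy above the reactant at its lowest located minimum at ωB97M-V/def2-TZVP//B3LYP-D3(BJ)/def2-SVP in the gas phase.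

B: And with zero-point energy added?

A: That version of the climb comes out as a 28.1 kcal/mol barrier in electronic energy with zero-point energy above the reactant at its lowest located minimum at ωB97M-V/def2-TZVP//B3LYP-D3(BJ)/def2-SVP in the gas phase.

B: Enthalpy?

A: The step shows a 28.2 kcal/mol barrier in enthalpy above the reactant at its lowest located minimum at ωB97M-V/def2-TZVP//B3LYP-D3(BJ)/def2-SVP in the gas phase.

B: Free energy?

A: The harmonic treatment gives a 28.2 kcal/mol barrier in free energy (harmonic, 1 atm) above the reactant at its lowest located minimum at ωB97M-V/def2-TZVP//B3LYP-D3(BJ)/def2-SVP in the gas phase.

B: What about the soft vibrations?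

A: Low modes after Grimme place each vibration's entropy between that of a harmonic oscillator and that of a free rotor, the softer vibrations sitting closer to the rotor, while zero-point energy and enthalpy stay harmonic. That treatment gives a 28.0 kcal/mol barrier in free energy (low modes after Grimme, 1 atm) above the reactant at its lowest located minimum at ωB97M-V/def2-TZVP//B3LYP-D3(BJ)/def2-SVP in the gas phase.

B: And the standard state?

A: In harmonic form the step has a 28.2 kcal/mol barrier in free energy (harmonic, 1 M) above the reactant at its lowest located minimum at ωB97M-V/def2-TZVP//B3LYP-D3(BJ)/def2-SVP in the gas phase. With low modes after Grimme it has a 28.0 kcal/mol barrier in free energy (low modes after Grimme, 1 M) above the reactant at its lowest located minimum at ωB97M-V/def2-TZVP//B3LYP-D3(BJ)/def2-SVP in the gas phase.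

B: Now the same geometries at other levels.

A: With the saddle point and the minima on both sides kept as optimised at B3LYP-D3(BJ)/def2-SVP, the barrier in electronic energy above the reactant at its lowest located minimum in the gas phase comes to 28.3 kcal/mol at B3LYP-D3(BJ)/def2-SVP, 32.9 kcal/mol at M06-2X/6-311+G(d,p), 30.4 kcal/mol at PBE0-D3(BJ)/def2-TZVP, 35.0 kcal/mol at ωB97X-D/def2-SVP and 30.0 kcal/mol at ωB97M-V/def2-TZVP.

B: How does each stand against the level of the geometries?

A: Take the hybrid with the triple-zeta basis. With B3LYP-D3(BJ)/def2-SVP as the reference, PBE0-D3(BJ)/def2-TZVP//B3LYP-D3(BJ)/def2-SVP gives a barrier, counted from the reactant at its lowest located minimum, that is 2.1 kcal/mol higher, in electronic energy in the gas phase.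

B: The other two?

A: With B3LYP-D3(BJ)/def2-SVP as the reference, M06-2X/6-311+G(d,p)//B3LYP-D3(BJ)/def2-SVP gives a barrier, counted from the reactant at its lowest located minimum, that is 4.6 kcal/mol higher, in electronic energy in the gas phase. With B3LYP-D3(BJ)/def2-SVP as the reference, ωB97X-D/def2-SVP//B3LYP-D3(BJ)/def2-SVP gives a barrier, counted from the reactant at its lowest located minimum, that is 6.7 kcal/mol higher, in electronic energy in the gas phase.

B: What do the continuum models do to the saddle point?

A: With toluene, the barrier, counted from the reactant at its lowest located minimum, moves by 0.4 kcal/mol on the way from the gas phase into a conductor-like polarizable continuum model of toluene, at B3LYP-D3(BJ)/def2-SVP, in electronic energy: the two values count as about the same. Next, the barrier, counted from the reactant at its lowest located minimum, moves by 0.1 kcal/mol on the way from the gas phase into the SMD (solvation model based on density) continuum model of toluene, at B3LYP-D3(BJ)/def2-SVP, in electronic energy: the two values count as about the same. With acetonitrile, the barrier, counted from the reactant at its lowest located minimum, moves by 0.9 kcal/mol on the way from the gas phase into a conductor-like polarizable continuum model of acetonitrile, at B3LYP-D3(BJ)/def2-SVP, in electronic energy: the two values count as about the same. Next, the barrier, counted from the reactant at its lowest located minimum, moves by 0.6 kcal/mol on the way from the gas phase into the SMD (solvation model based on density) continuum model of acetonitrile, at B3LYP-D3(BJ)/def2-SVP, in electronic energy: the two values count as about the same.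

B: Where does the step lead?

A: The step has a -3.6 kcal/mol reaction energy in electronic energy between the minima at the two ends of the path at ωB97M-V/def2-TZVP//B3LYP-D3(BJ)/def2-SVP in the gas phase. The same step shows a 1.9 kcal/mol reaction energy in electronic energy between the minima at the two ends of the path at B3LYP-D3(BJ)/def2-SVP in the gas phase.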